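`CN(C)[C@H]1C[C@H:2]2[CH:6]=[N:7][C@:4]1(C)[N:5]=[N:9]2`

A: C4 is a ring carbon with four neighbours: a methyl group, N5, N7 and the ring carbon that carries the dimethylamino group. C2, the other bridgehead, has one hydrogen, and its neighbours are N9, C6 and a ring methylene group. The step as drawn is `CN(C)[C@H]1C[C@H:2]2[CH:6]=[N:7][C@:4]1(C)[N:5]=[N:9]2>>CN(C)[C@H]1C[CH:2]=[CH:6][N:7]=[C:4]1C.[N:9]#[N:5]`.

B: What links C2 and C4 in the reactant, `CN(C)[C@H]1C[C@H]2C=N[C@]1(C)N=N2`?

A: Three bridges of two atoms each. One is C6 and N7, joined by a double bond. One is N9 and N5, also joined by a double bond. The third is the methylene group and the carbon with the dimethylamino group.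

B: Which bonds have to go for the right-hand side to appear?

A: C4-N5 breaks and N9-C2 breaks. Two bonds break and none forms, so the nitrogen bridge leaves the ring system as dinitrogen, `[N:9]#[N:5]`. In that molecule N5-N9 rises to a triple bond.

B: And what is left of the two remaining bridges?

A: A single six-membered ring, `C[C:4]1=[N:7][CH:6]=[CH:2]C[C@@H]1N(C)C`, made of C2, C6, N7, C4 and the two carbons of the third bridge. The methyl group stays on C4, and the dimethylamino group stays on the neighbouring ring carbon.

B: The drawn double bonds are in new places in that ring. Which ones?

A: C6-N7 drops to a single bond. C4-N7 rises to a double bond, and C2-C6 rises to a double bond.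

B: How high is the barrier to this loss of dinitrogen?

A: Each number in a solvent rests on single points at the gas-phase geometries, in electronic energy at B3LYP-D3(BJ)/def2-SVP, and is set against the gas phase; the barrier is counted from the minimum at the reactant end of the path; up to 0.5 kcal/mol counts as about the same. The calculation finds a barrier of 6.6 kcal/mol in the gas phase.

B: With the conductor-like model, acetonitrile raises the barrier by 1.8 kcal/mol; toluene raises it by 1.0 kcal/mol. With SMD, acetonitrile raises the barrier by 2.3 kcal/mol; toluene raises it by 1.1 kcal/mol.

A: The conductor-like model and SMD lie within 0.5 kcal/mol of each other in the barrier, for each solvent.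

B: By charge is meant the IAO charge.

A: The labelled atoms are the bridgehead carbons C2 and C4, C6 and N7 of one bridge, and N5 and N9 of the other; C4-N5 and N9-C2 break, C4-N7 and C2-C6 rise to double bonds, C6-N7 drops to a single bond and N5-N9 rises to a triple bond. Signs aside, the labelled atoms bear about as much charge at the transition state as at the reactant end of the path. Of every 100 steps computed alike whose labelled atoms bear about as much charge, signs aside, at the transition state, acetonitrile in the conductor-like model lowers the barrier in 51, leaves it about the same in 33 and raises it in 16: this step is one of the 16 with the higher barrier; in SMD acetonitrile raises this step's barrier.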